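`C[C:5](C)=[CH2:2].[H]/N=[CH:6]/[NH2:9]`

The bonds to be made are C2-H6 and C5-H9, and the bonds to be broken are C6-H6 and N9-H9, in the reaction `C[C:5](C)=[CH2:2].[H]/N=[CH:6]/[NH2:9]>>C[CH:5](C)[CH3:2].N=[C:6]=[NH:9]`. The steps of one class all share one pattern of changing bonds between the same elements; in this step two carbon-hydrogen bonds form, a carbon-hydrogen bond breaks, a hydrogen-nitrogen bond breaks, a carbon-nitrogen single bond becomes a double bond and a carbon-carbon double bond becomes a single bond; the members are steps that start from two molecules, taken from a public data set and computed anew. Membership goes by the changing bonds and by which of them share an atom, not by what else the molecules bear; the largest member has 10 non-hydrogen atoms. One reactant is isobutene, an alkene whose C5 carries two methyl groups and is doubly bonded to C2, a methylene end. The other is formamidine, whose one carbon, C6, bears H6, a double bond to an imine nitrogen with its own hydrogen, and a single bond to N9, an amino nitrogen bearing H9 and one further hydrogen. Both transferred hydrogens come from formamidine and both end on the alkene carbons: H6 on the methylene end, H9 on the carbon with the methyl groups. C5-C2 drops to a single bond and N9-C6 rises to a double bond. At the saddle point the reacting atoms form a ring of six atoms, running C2, H6, C6, N9, H9, C5 and back to C2. New in the products are isobutane, with a hydrogen on C5 beside its two methyl groups and C2 now a third methyl group, and carbodiimide, with C6 double-bonded to two nitrogens that each bear one hydrogen. Counted from the separated molecules: electronic energies, gas phase, geometries from B3LYP-D3(BJ)/def2-SVP throughout. This step's barrier is 59.0 kcal/mol at M06-2X/def2-TZVP and 60.4 kcal/mol at ωB97M-V/def2-TZVP: it moves by +1.4 kcal/mol. The 62 steps of its class computed alike show +0.6 kcal/mol in the median for that change, eight of ten between -0.1 kcal/mol and +1.1 kcal/mol: this step lies over the upper end of that span. A median move of +0.6 kcal/mol is less than the scatter around it: the allowance counts for more than the median; what carries over to a next step computed alike is the barrier at M06-2X/def2-TZVP plus the class's median, with an allowance of 0.7 kcal/mol, as an estimate of the barrier at ωB97M-V/def2-TZVP: the sum lay that near in eight of ten or more of the steps counted. If nothing is added, this step's barrier at M06-2X/def2-TZVP is 1.4 kcal/mol off the one at ωB97M-V/def2-TZVP; the sum with the median, 59.6 kcal/mol, is 0.8 kcal/mol off, outside the allowance. This step is one of the 62 steps counted.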